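`C/[CH:2]=[N+:8](/C)[O-:6].c1cc(C[C:5]#[CH:7])co1`

Five atoms make up the ring in which the bonds change: C2, N8 and O6 from one molecule, C5 and C7 from the other. The reaction as drawn is `C/[CH:2]=[N+:8](/C)[O-:6].c1cc(C[C:5]#[CH:7])co1>>C[C@H:2]1[N:8](C)[O:6][C:5](Cc2ccoc2)=[CH:7]1`. As drawn, from left to right, this step is a 1,3-dipolar cycloaddition of a nitrone to an alkyne.

In `C/[CH:2]=[N+:8](/C)[O-:6]` C2 carries a methyl group and one hydrogen and is double-bonded to N8. N8 bears a second methyl group and a formal positive charge, and O6, bonded to N8, bears a formal negative charge. In `c1cc(C[C:5]#[CH:7])co1` C7 is the terminal carbon of the triple bond and carries one hydrogen. C5, at the other end of that triple bond, carries a methylene group that leads to a furan ring, and the furan ring is drawn alike on both sides of the arrow.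

In the drawn product two new bonds close the ring: C2-C7 forms and O6-C5 forms. C2 keeps its methyl group and its hydrogen, and C2-N8 drops to a single bond. C5 and C7 are joined by a double bond in the drawn product, and C5 now carries both the methylene group and O6. N8 keeps its methyl group and stands between C2 and O6, and both formal charges are gone. The new ring holds one nitrogen, one oxygen and three carbons.

In the drawn reactants C2 and C7 stand in different molecules, and so do O6 and C5. Barriers are counted from the complex of the two partners; unless something else is named they are given in electronic energy, in the gas phase, at B3LYP-D3(BJ)/def2-SVP. By bond order is meant the Wiberg bond order in the IAO basis. Take the atom pairs C2 with C7 and O6 with C5, the two that have to meet: 26% of the way along the stretch of the path in which the bonds change the electronic energy at B3LYP-D3(BJ)/def2-SVP in the gas phase lies 16.3 kcal/mol above the complex of the two partners; C2-C7 measures 2.31 Å (bond order 0.20), O6-C5 measures 2.31 Å (0.17).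

Where on this stretch does the transition state lie? The transition state lies at 38% of the stretch of the path in which the bonds change.

How high does that point stand? The calculation finds a barrier of 18.0 kcal/mol above the complex of the two partners, in electronic energy at B3LYP-D3(BJ)/def2-SVP in the gas phase. Beside it stands a barrier of 21.1 kcal/mol above the complex of the two partners, in electronic energy at ωB97M-V/def2-TZVP//B3LYP-D3(BJ)/def2-SVP in the gas phase.

How far have the two forming bonds come at that point? At the transition state the two forming bonds stand, on average, at 31% of their change in bond order; under 40% counts as early and over 60% as late, so it is early; the per cent of the stretch measures something else, the place on the way. Along the path the bonds change in one stage.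

How do C2-C7 and O6-C5 stand at the close of the stretch? 100% of the way along the stretch of the path in which the bonds change the electronic energy at B3LYP-D3(BJ)/def2-SVP in the gas phase lies 33.2 kcal/mol below the complex of the two partners; C2-C7 measures 1.55 Å (bond order 0.97), O6-C5 measures 1.45 Å (0.97). At 100% of that stretch the path is not yet at its end: the energy there lies 6.9 kcal/mol above the minimum at the product end of the path. The path as a whole has a reaction energy between the minima at the two ends of the path, in electronic energy at B3LYP-D3(BJ)/def2-SVP in the gas phase that comes to -40.1 kcal/mol.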